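Two bonds are at stake in `CO[B:6](OC)[CH2:1]/[CH:8]=[CH:7]/c1cccc(C#N)c1>>CO[B:6](OC)[C@@H:7](c1cccc(C#N)c1)[CH:8]=[CH2:1]`: B6-C7 forms and B6-C1 breaks. The reactant, `CO[B:6]([CH2:1]/[CH:8]=[CH:7]/c1cccc(C#N)c1)OC`, is a neutral molecule whose three-carbon chain runs C1, C8, C7, with the boron atom B6 standing on the methylene end, C1. The product, `[CH2:1]=[CH:8][C@@H:7]([B:6](OC)OC)c1cccc(C#N)c1`, is an isomer of it, with B6 on the opposite end of that chain, C7.

As drawn, from left to right, this step is a 1,3-borotropic shift of an allylboron compound.

Consider the reactant atom by atom. B6 carries three groups: two methoxy groups, each joined through its oxygen, and the carbon C1. C1 bears two hydrogens, and its remaining neighbour is C8. C8 bears one hydrogen and is joined to C7 by the drawn double bond, which is drawn trans, with C1 and the aromatic ring on opposite sides of it. C7 bears one hydrogen and a benzene ring. On that ring a cyano group stands meta to the ring carbon bonded to C7. The reacting atoms therefore differ at their two ends: C1 carries hydrogens alone beside its chain and boron bonds, whereas C7 carries the substituted ring.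

Now the product, read the same way. B6 again carries three groups, and its two methoxy groups are untouched; the third group is now C7. C7 has four different neighbours, namely B6, a hydrogen, the ring and C8, and it is a stereocentre, drawn here as a single configuration. The reactant has no stereocentre. C8 and C1 make up a terminal vinyl group, with C1 as its methylene end, still bearing two hydrogens.

The chain changes as well. C1-C8 rises to a double bond, and C8-C7 drops to a single bond. Every carbon of the chain keeps its hydrogens, and the ring and the cyano group stay as drawn. One bond forms, one breaks, and two change their order, all within this one step from reactant to product as drawn. The drawn structures fix the connectivity of both ends and nothing beyond it.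

A bond's progress is the share made of its change in Wiberg bond order from end to end of the path; the energies, electronic, in the gas phase, at B3LYP-D3(BJ)/def2-SVP, count from the minimum at the reactant end of the path. 39.8 kcal/mol is the barrier, +9.9 kcal/mol the reaction energy. The saddle point in numbers: B6-C7 1.86 Å (bond order 0.48) and B6-C1 1.91 Å (bond order 0.48). There the two forming and breaking bonds have come 52% of their way on the mean; in its class, 52 steps computed alike, the median is 54% and eight of ten lie between 51% and 58%: this step lies at the lower edge of that span, within a point of its end. These steps split at their median reaction energy, +5.4 kcal/mol: the less uphill half has its saddle points at a median of 53%, the other half at 54%: within a point of each other: in this class the two halves do not part; this step is of the more uphill half. Beside two other classes computed alike, from the most downhill on, each with its median reaction energy and the median of how far the bonds have come at its saddle points: a 1,3-dipolar cycloaddition of a nitrone to an alkyne, 228 steps: -43.2 kcal/mol, 31%; a 6 pi electrocyclic ring closure, 174 steps: -22.7 kcal/mol, 40%; this step's class, 52 steps: +5.4 kcal/mol, 54%. On a next step of this step's class allow for 4 points to either side of the class's median: eight of ten or more of its steps lie within that.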